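The question is how high the barrier of the step below stands and how long its two changing bonds are at the saddle point. The forecaster saw the structures and the bonds that change, and it saw no number of the calculation. The step, with labels on the reacting atoms, is `c1c(Cl)c(cc2c1n(Cc1cc([N+](=O)[O-])ccc1)[c:9](n2)[Cl:2])Cl.c1c(F)cc[c:6]([O-:3])c1>>O=[N+](c1cccc(c1)Cn1[c:9]([O:3][c:6]2ccc(cc2)F)nc2cc(c(cc12)Cl)Cl)[O-].[Cl-:2]`. What happens here is an attack of an anion at an aromatic carbon that bears a halogen. In the substrate Cl2 stands on C9, the ring carbon between the two nitrogens of the five-membered ring, and one of these nitrogens bears the nitrobenzyl group. In the 4-fluorophenoxide the formal negative charge stands on O3. The bond C9-O3 forms, C9-Cl2 breaks, and chloride is the second product.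

The forecaster reasoned that the imine-type ring nitrogen would activate C9 by taking up negative charge. It reasoned that the two ring chlorines and the nitrobenzyl group would add to this more modestly. The forecaster thought that the nitrogen with the benzyl group would temper this activation by donating its lone pair. It judged that a stabilised anion like the phenoxide should reach the transition state late in its approach to C9. The new bond was expected to be formed in good part and yet long. C9-Cl2 should stretch as C9 pyramidalises and charge passes onto the ring nitrogen and the departing chloride. The forecaster inferred a length for each bond from this picture. The forecaster thought the bare anion would be reactive. It pictured the phenoxide held by ion-dipole contacts before reaction. These contacts should be partly given up at C9, and the azole ring should be disrupted. Spreading of charge over the large substrate should help at the saddle point. The forecaster judged the barrier from this balance.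

Both geometries and energies were computed with OrbMol v2 (a neural network potential). Throughout, counting starts at the complex of the two partners, in gas-phase free energy (298 K, 1 atm, low modes after Grimme). The step has a barrier that comes to 11.3 kcal/mol. The blind guess of 17.0 kcal/mol for the barrier turned out 5.7 kcal/mol too high. For the whole step there is a reaction energy that comes to -28.5 kcal/mol between the path's two minima, with the products together as one complex. The barrier starts from a single arrangement and conformer of the partners, and a lower one may exist.

Now the two bonds. Here charges and Wiberg bond orders are from GFN2-xTB. The carbon-oxygen bond comes in with C9-O3 at 1.85 Å at the transition state. The forecast of 1.85 Å for C9-O3 was right to the printed digit. The same picture has a C9-O3 bond order of 0.41, and beside it stands a C6-O3 bond order of 1.19. The new bond in the product appears as C9-O3 at 1.33 Å at the product end.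

The carbon-chlorine bond shows a C9-Cl2 bond order of 0.91 in the transition structure. Its lengths are C9-Cl2 at 1.71 Å at the reactant end of the path, set beside C9-Cl2 at 1.77 Å in the transition structure. The forecast of 2.10 Å for C9-Cl2 ended up 0.33 Å too long. The potential stands in for ωB97M-V in def2-TZVPD. The energy of the saddle point was lowered by three tenths of a kcal/mol, a shift fitted to DFT on steps of this kind.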